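Let us start with what stands on the board, the methoxy reaction as drawn: `CC(C)/[CH:6]=[S+:2]/[O-:9].CO[C:1](C)=[CH2:4]>>CO[C@:1]1(C)[O:9][S:2][C@H:6](C(C)C)[CH2:4]1`. The dipole `CC(C)/[CH:6]=[S+:2]/[O-:9]` carries an isopropyl group on C6, with S2 in the middle and O9 at the other end. The alkene `[CH2:4]=[C:1](C)OC` has a bare methylene end at C4, and at C1 it carries a methyl group and the methoxy group. Two bonds form, C6-C4 and O9-C1. C4-C1 drops to a single bond, and C6-S2 drops to a single bond. The product `CO[C@@]1(C)C[C@@H](C(C)C)SO1` is a ring of five atoms.

Now we change one thing. The second alkene, `[CH2:4]=[C:1](C)SC`, has a methylthio group in the place of the methoxy group, and the dipole stays as it is. The group we swapped sits directly on C1, an atom that gains a bond, and C4, the other alkene carbon, is its neighbour.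

What do we want to know? How high is the barrier with each group? What happens at C1 and at C4 by the time the transition state is reached? Where does each reaction end?

A word on the energies: energies are given in electronic energy at ωB97M-V/def2-TZVP//B3LYP-D3(BJ)/def2-SVP in the gas phase and a barrier is counted from the separated molecules, unless something else is named. In the calculation, going from the methoxy member to the methylthio member lowers the barrier in electronic energy above the separated molecules at ωB97M-V/def2-TZVP//B3LYP-D3(BJ)/def2-SVP in the gas phase by 4.2 kcal/mol, from 15.5 kcal/mol to 11.3 kcal/mol.

Now we go to the two transition states, and here a word on the measures: the bond orders are of Wiberg's kind, in the IAO basis and the charges are IAO charges, at B3LYP-D3(BJ)/def2-SVP. The group stands on C1. The bond to ask about now is O9-C1. How long is it at each saddle point? The optimised structures show an O9-C1 distance of 2.60 Å at the transition state of the methoxy member and an O9-C1 distance of 2.63 Å at the transition state of the methylthio member.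

Then we walk over to the methylene end, where C6-C4 forms. C6-C4 at the transition state of the methoxy member, 2.10 Å, is longer than that bond at the transition state of the methylthio member, 2.05 Å. Which of the two new bonds has come further in each member? At the transition state of the methoxy member, O9-C1 is less advanced than C6-C4, and at the transition state of the methylthio member, C6-C4 is further along than O9-C1. As for the position of the saddle point along the path, the transition state is early in both members.

Now the charges, beginning with the atom that carries the group. The charge on C1 at the transition state of the methylthio member, -0.07 e, is more negative than that at the transition state of the methoxy member, 0.27 e. At the two ends of the dipole, the two members are about the same in the charge on C6 and the charge on O9, all at the transition state.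

We look next at where the step ends, at the ring. The reaction energy in electronic energy between the separate, relaxed molecules of the two sides at ωB97M-V/def2-TZVP//B3LYP-D3(BJ)/def2-SVP in the gas phase for the methoxy member, -38.9 kcal/mol, is lower than that for the methylthio member, -37.2 kcal/mol.

One atom remains on our list, C4. The charge on C4 at the transition state of the methoxy member, -0.33 e, is more negative than that at the transition state of the methylthio member, -0.29 e.

Does the barrier go along with the charge on C4 at the transition state in this pair?

In this pair the lower barrier in electronic energy above the separated molecules at ωB97M-V/def2-TZVP//B3LYP-D3(BJ)/def2-SVP in the gas phase goes with the less negative charge on C4 at the transition state.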